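Bonds to make and break in `[CH3:6][OH:7].CCC[C@@H](C)[CH:9]=[O:2]>>[CH2:6]=[O:7].CCC[C@@H](C)[CH2:9][OH:2]`: H6-C9 and H7-O2 form, H6-C6 and O7-H7 break. Reading across the arrow, methanol hands H6 from C6 over to C9 and H7 from O7 over to O2. C6-O7 rises to a double bond and C9-O2 drops to a single bond. Methanol ends as formaldehyde, the aldehyde as a primary alcohol, all in the same step.

That drawing is the propyl member, with the aldehyde `CCC[C@@H](C)[CH:9]=[O:2]`. The 3-furyl member starts from `C[C@@H]([CH:9]=[O:2])c1ccoc1` and goes through the same bond changes with the same methanol. In both aldehydes C9 is joined to a carbon that bears a hydrogen and a methyl group. The fourth substituent on that carbon is a propyl chain in one member and a 3-furyl ring in the other. The changed group stands on the carbon next to C9, and that carbon itself gains or loses no bond.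

What does the swap do to the barrier? What does it do at the transition state? And where does the step end in each member?

On energies, what follows is electronic energy at ωB97M-V/def2-TZVP on geometries from B3LYP-D3(BJ)/def2-SVP in the gas phase wherever nothing else is named, with each barrier counted from the separated molecules. The propyl member has a 30.8 kcal/mol barrier in electronic energy above the separated molecules at ωB97M-V/def2-TZVP//B3LYP-D3(BJ)/def2-SVP in the gas phase for the propyl member. The 3-furyl member has a 29.8 kcal/mol barrier in electronic energy above the separated molecules at ωB97M-V/def2-TZVP//B3LYP-D3(BJ)/def2-SVP in the gas phase for the 3-furyl member. Set against each other, the barrier in electronic energy above the separated molecules at ωB97M-V/def2-TZVP//B3LYP-D3(BJ)/def2-SVP in the gas phase of the propyl member lies 1.1 kcal/mol above that of the 3-furyl member.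

Now the transition state of each member, and for this part the bond orders are of Wiberg's kind, in the IAO basis, at B3LYP-D3(BJ)/def2-SVP. How far has H6-C9 come, the bond that ends on C9, right beside the carbon with the changed group? Then H7-O2, on the oxygen of the same carbonyl group? Then the two bonds on the methanol side, H6-C6 and O7-H7? And how evenly do the four change? Across the pair, the two members are about the same in the mean share of their change in bond order that the four forming and breaking bonds have made, the share of its change in bond order that H6-C9 has made, the share of its change in bond order that H7-O2 has made, the share of its change in bond order that H6-C6 has made, the share of its change in bond order that O7-H7 has made and the synchronicity, all at the transition state. Within the propyl member, H6-C9, H7-O2, H6-C6 and O7-H7 are about equally far along at the transition state of the propyl member. Within the 3-furyl member, H6-C9, H7-O2, H6-C6 and O7-H7 are about equally far along at the transition state of the 3-furyl member. Along the path, the transition state is central in both members.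

Next, the right side of the arrow: formaldehyde plus `CCC[C@@H](C)CO` in one member, formaldehyde plus `C[C@@H](CO)c1ccoc1` in the other. For that end of the path, the reaction energy in electronic energy between the separate, relaxed molecules of the two sides at ωB97M-V/def2-TZVP//B3LYP-D3(BJ)/def2-SVP in the gas phase for the 3-furyl member, 4.0 kcal/mol, is lower than that for the propyl member, 5.6 kcal/mol. Last, the pair of barriers again: the barrier in electronic energy above the separated molecules at B3LYP-D3(BJ)/def2-SVP in the gas phase for the 3-furyl member, 20.9 kcal/mol, is lower than that for the propyl member, 22.2 kcal/mol.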